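In acetonitrile oxide, `C[C:3]#[N+:6][O-:9]`, a methyl group sits on C3, the carbon at one end of the unbranched chain of atoms C3, N6 and O9. C3 is triply bonded to N6, N6 carries the formal positive charge, and O9, bonded to N6 alone, carries the formal negative charge. In crotonaldehyde, `C/[CH:7]=[CH:8]/C=O`, the reacting atoms are the two carbons of the trans double bond. C7 bears a methyl group and one hydrogen, and C8 bears a formyl group and one hydrogen. As drawn, the methyl and formyl groups stand on opposite sides of this double bond.

The two molecules join at both ends of the chain. At the carbon end, C3-C7 forms, and at the oxygen end, in the same step, O9-C8 forms. C3-N6 drops to a double bond, and C7-C8 drops to a single bond. In the transition state, the formyl group's carbonyl is s-cis to the reacting C7-C8 double bond, and the reacting atoms form a ring of five atoms.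

The product, `C[C:3]1=[N:6][O:9][C@@H:8](C=O)[C@@H:7]1C`, is an isoxazoline, a neutral molecule with no formal charges. Its five-membered ring runs from C3 through N6, O9, C8 and C7 and back to C3. The methyl group from the oxide stays on C3, which is now a ring carbon bonded to N6 and C7. C7, the ring carbon next to C3, still bears its methyl group and one hydrogen. C8, the ring carbon bonded to O9, still bears its hydrogen and the intact formyl group, which lies outside the ring. The two groups from the alkene thus stand on adjacent ring carbons, and C7 and C8 are both stereocentres as drawn.

This reaction's class has a card, which rests on 30 reactions of our own computing; each is, as drawn, a 1,3-dipolar cycloaddition of a nitrile oxide to an alkene, and has a path that joins its two ends; all of them pair a nitrile oxide with an (E)-1,2-disubstituted alkene, come from parent structures in which the group on the nitrile oxide's carbon and the (E) group across the double bond from the methyl group are varied, and have 9 to 11 non-hydrogen atoms in all. The level is ωB97M-V/def2-TZVP//B3LYP-D3(BJ)/def2-SVP in the gas phase, the energies are electronic, and a barrier counts from the separated molecules. The card's barriers have a median of 11.7 kcal/mol; eight of ten lie between 8.8 kcal/mol and 14.7 kcal/mol. With each member left out in turn, the median of the others misses its barrier by 2.4 kcal/mol on the mean and comes within two kcal/mol for 43% of them. This reaction's own estimate, made without it, is 11.4 kcal/mol. Its calculated barrier is 13.8 kcal/mol. Against the card's middle eight tenths this barrier lies inside the span. The estimate is 2.4 kcal/mol too low; this miss is about as large as the card's mean error, 2.4 kcal/mol. At the saddle point, C3-C7: between 2.12 Å and 2.23 Å in eight of ten of the card's reactions, 2.20 Å by the card's estimate, 2.12 Å in the calculation; O9-C8: between 2.19 Å and 2.61 Å in eight of ten of the card's reactions, 2.38 Å by the card's estimate, 2.39 Å in the calculation. By how far its bonds have changed, this is an early transition state.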